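`FC(F)[C:4](=[CH2:3])[N-:8][N+:6]#[C:7]c1ccccc1>>FC(F)[C:4]1=[N:8][N:6]=[C:7](c2ccccc2)[CH2:3]1`

`Clc1ccccc1[C:4](=[CH2:3])[N-:8][N+:6]#[C:7]c1ccccc1>>Clc1ccccc1[C:4]1=[N:8][N:6]=[C:7](c2ccccc2)[CH2:3]1`

Each of the two reactions drawn here, read from left to right, is a 1,5-electrocyclisation of an N-vinyl nitrile imine.

The same five atoms do the work in the difluoromethyl member and in the 2-chlorophenyl member: an open chain that runs C3, C4, N8, N6, C7. C3 is a bare methylene end, doubly bonded to C4. C4 is singly bonded to N8, which carries a formal negative charge. N8 is singly bonded to N6, which carries a formal positive charge, and N6 is triply bonded to C7. C7 bears a phenyl ring in both members.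

Reading the drawings, the two ends of the chain are joined: C7-C3 forms, and it is the one new bond in each reaction. No bond breaks outright. In the same step, N8-C4 rises to a double bond, C4-C3 drops to a single bond, and C7-N6 drops to a double bond.

One group is changed, and it stands on C4. In the difluoromethyl member, C4 carries a carbon bearing two fluorines and one hydrogen. In the 2-chlorophenyl member, C4 carries a benzene ring with chlorine on the ring carbon next to the point of attachment. C4 is bonded to C3, one end of the new bond, and takes no new bond itself.

Each product is a neutral five-membered ring of three carbons and two adjacent nitrogens, with two carbon-nitrogen double bonds and a methylene between them.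

The level and the medium stay the same throughout: B3LYP-D3(BJ)/def2-SVP, in the gas phase; two barriers that lie 1.0 kcal/mol or less apart count as too close to call; the zero of both barriers is the reactant at its lowest located minimum; each structure is optimised at B3LYP-D3(BJ)/def2-SVP, and the harmonic frequencies are computed on it at the same level; zero-point-corrected means that the zero-point energy of the harmonic vibrations is added to the electronic energy.

The barriers in electronic energy are 18.2 kcal/mol for the difluoromethyl member and 15.3 kcal/mol for the 2-chlorophenyl member; the 2-chlorophenyl member's is the lower by 2.9 kcal/mol.

The difluoromethyl member's barrier stands at 17.6 kcal/mol and the 2-chlorophenyl member's at 14.7 kcal/mol in the zero-point-corrected energy: the 2-chlorophenyl member has the lower one, by 2.9 kcal/mol.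

From electronic energy to the zero-point-corrected energy the difluoromethyl member's barrier moves by -0.6 kcal/mol and the 2-chlorophenyl member's by -0.6 kcal/mol; the gap, the 2-chlorophenyl member's barrier less the difluoromethyl member's, stays at -2.9 kcal/mol: no move, to the tenth.

With 86 pairs of 59 reactions of this class counted, the sizes of the moves have these medians: 0.6 kcal/mol for a barrier, 0.1 kcal/mol for a gap; for eight of ten gaps the move is 0.1 kcal/mol or less; of the 41 pairs whose gap is called in electronic energy, the order is kept in the zero-point-corrected energy by 36, turned round by none and too close to call for 5; this pair is among those counted.

Where a further pair of the class comes in, the estimate of the gap in the zero-point-corrected energy is the gap in electronic energy, to within 0.1 kcal/mol in eight cases of ten; the barriers themselves move at least twice as far: 0.6 kcal/mol in the median against 0.1 kcal/mol; what is counted is how the change of the kind of energy carries through a pair, not the error of the harmonic treatment.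

Here the gap moves by 0.0 kcal/mol and so lies within the 0.1 kcal/mol that eight of ten keep; the 2-chlorophenyl member has the lower barrier in electronic energy and in the zero-point-corrected energy alike: the order holds.

How often such an estimate holds was counted on some computed cases of the class; for further cases it may hold less often.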